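I start from the drawing: `COCc1cccc([C:2]#[N+:6][S-:7])c1.C[CH:9]=[CH2:3]>>COCc1cccc([C:2]2=[N:6][S:7][C@H:9](C)[CH2:3]2)c1`. The forecaster reasoned at once that the two ends of a linear dipole would add across the alkene double bond at a single transition state.

As drawn, from left to right, this step is a 1,3-dipolar cycloaddition of a nitrile sulfide to an alkene.

Partner A is `COCc1cccc([C:2]#[N+:6][S-:7])c1`, which bears C2, N6 and S7, and partner B is `[CH2:3]=[CH:9]C`, which bears C3 and C9.

I read the structures next. C2 carries the aryl ring, and that ring carries the methoxymethyl group. C9 carries the methyl group. C3 is the terminal methylene end. Two bonds form, C2-C3 and S7-C9. The product holds a five-membered ring.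

Now I retrace the forecast, one guess at a time. The forecaster reasoned that C2-C3 would be the tighter contact at the transition state, because both atoms were small and the terminal methylene was exposed. It reasoned that S7-C9 would stay longer, because sulfur was large and the methyl group would impede approach, and that the finished sulfur-carbon bond would itself be long.

Then the position of the transition state. The forecaster judged that the dipole would be reactive, with a small frontier-orbital gap. It reasoned that two strong single bonds would form for two pi bonds consumed. So the step should be strongly exothermic, and the transition state should come early.

Then the barrier. The forecaster thought the aryl group would stabilize the dipole and lower its reactivity slightly. It reasoned that counting from the complex of the two partners would remove most of the loss of translational entropy, and it expected its barrier on that footing.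

Now I turn to the calculation, and I take the geometry before any energy. The path has a single stage. The saddle point has a single imaginary frequency of 332i cm-1. I look at the carbon-carbon contact there. The optimised structure has C2-C3 at 2.25 Å at the transition state. The forecast of 2.20 Å for C2-C3 was 0.05 Å too short, which counts as a hit.

I move to the sulfur end. In the same structure I read S7-C9 at 2.81 Å. The forecast of 2.45 Å for S7-C9 was 0.36 Å too short.

I need a yardstick for those contacts, so I go to the finished ring. The product has C2-C3 at 1.52 Å at the product end of the path and S7-C9 at 1.87 Å.

What does the atomic motion at the saddle point look like? Of the stretching of the two forming bonds in the imaginary mode, C2-C3 makes up 74%.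

Lengths alone leave me short of a measure of progress, so I switch to electrons. By bond order is meant the Wiberg bond order in the IAO basis, by charge the IAO charge, at B3LYP-D3(BJ)/def2-SVP. At the saddle point I read a C2-C3 bond order of 0.28 at the transition state and an S7-C9 bond order of 0.23. The two partners' own bonds stand at a C2-N6 bond order of 2.12 and a C3-C9 bond order of 1.66. Now I put each new bond on a scale from start to finish. C2-C3 has made 29% of its change in bond order. S7-C9 has made 24% of its change in bond order. On average the two forming bonds stand at 26% of their change in bond order. The blind forecast that the transition state would be early holds: this is an early transition state.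

One check on the sulfur atom. I set a charge of -0.10 e on S7 at the reactant end of the path beside a charge of 0.01 e on S7 at the transition state.

That settles the structure, so I can turn to energies. Energies are given in free energy (harmonic, 1 M) at ωB97M-V/def2-TZVP//B3LYP-D3(BJ)/def2-SVP in the gas phase, unless something else is named, and a barrier is counted from the complex of the two partners. For the whole step the calculation reports a reaction energy in free energy (harmonic, 1 M) between the minima at the two ends of the path at ωB97M-V/def2-TZVP//B3LYP-D3(BJ)/def2-SVP in the gas phase that comes to -39.8 kcal/mol.

Next I want to see what the climb is made of. I look at the orbitals, then at the cost of bending each partner. On the orbitals, the gap from the HOMO of partner A to the LUMO of partner B at B3LYP-D3(BJ)/def2-SVP, 6.2 eV, is larger than the gap from the HOMO of partner B to the LUMO of partner A at B3LYP-D3(BJ)/def2-SVP, 5.1 eV. On the bending, the electronic distortion energy of partner B at B3LYP-D3(BJ)/def2-SVP in the gas phase, 4.7 kcal/mol, is smaller than that of partner A, 14.4 kcal/mol. Against that cost stands an electronic interaction energy of -14.1 kcal/mol between the two distorted partners at the transition state at B3LYP-D3(BJ)/def2-SVP in the gas phase. The 14.4 kcal/mol of electronic energy to distort partner A, the 4.7 kcal/mol of electronic energy to distort partner B and the electronic interaction energy of -14.1 kcal/mol between them add up to the barrier of 5.0 kcal/mol in electronic energy above the separated molecules at B3LYP-D3(BJ)/def2-SVP in the gas phase.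

One number remains, the one I came for. The calculated climb is a 17.9 kcal/mol barrier in free energy (harmonic, 1 M) above the complex of the two partners at ωB97M-V/def2-TZVP//B3LYP-D3(BJ)/def2-SVP in the gas phase. The blind forecast of 17.0 kcal/mol for the barrier in free energy (harmonic, 1 M) above the complex of the two partners at ωB97M-V/def2-TZVP//B3LYP-D3(BJ)/def2-SVP in the gas phase was 0.9 kcal/mol too low, which counts as a hit.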